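Notes to self on this one; keep the atom labels straight. Start at the reactant end, where every bond is still as drawn: `C1C[N+:5]([O-:9])=[CH:6]C1.CC(C)[C:3]#[C:7]C>>CC(C)[C:3]1=[C:7](C)[C@H:6]2CCC[N:5]2[O:9]1`.

One partner is `C1C[N+:5]([O-:9])=[CH:6]C1`, a five-membered ring of four carbons and one nitrogen. N5 carries a formal plus charge, O9 a formal minus charge, and N5 is double-bonded to C6, which carries one hydrogen. Three methylene carbons complete the ring, one of them bonded to N5 and one to C6. The other partner is `CC(C)[C:3]#[C:7]C`: C3 carries an isopropyl group, C7 a methyl group, and a triple bond joins the two. The right-hand side of the arrow is `CC(C)[C:3]1=[C:7](C)[C@H:6]2CCC[N:5]2[O:9]1`.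

As drawn, from left to right, this step is a 1,3-dipolar cycloaddition of a nitrone to an alkyne.

Now compare the two sides of the arrow, atom by atom. Two bonds form, C6-C7 and O9-C3. C6-N5 drops to a single bond. C7-C3 is drawn triple on the left and double on the right. The methyl group stays on C7 and the isopropyl group on C3. In the product a second five-membered ring shares the bond C6-N5 with the original ring, and N5 and O9 carry no formal charges.

Conventions, for later me: what follows is electronic energy at B3LYP-D3(BJ)/def2-SVP in the gas phase, with each barrier counted from the complex of the two partners, wherever nothing else is named. Bond orders are Wiberg bond orders in the IAO basis.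

On the reactant side of the transition state, the atoms to watch are C6 and C7, and O9 and C3. The point at 25% of the stretch of the path in which the bonds change has an electronic energy at B3LYP-D3(BJ)/def2-SVP in the gas phase of 15.2 kcal/mol above the complex of the two partners, with 2.43 Å for C6-C7 (bond order 0.15), 2.28 Å for O9-C3 (0.15).

Where does the transition state lie? The transition state is reached at 43% of the stretch of the path in which the bonds change.

How high is the barrier? The calculation has a barrier that comes to 18.0 kcal/mol in electronic energy above the complex of the two partners at B3LYP-D3(BJ)/def2-SVP in the gas phase. Beside it stands a barrier that comes to 20.8 kcal/mol in electronic energy above the complex of the two partners at ωB97M-V/def2-TZVP//B3LYP-D3(BJ)/def2-SVP in the gas phase.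

How far have the two forming bonds come at that saddle point? Early or late is judged here by the bond orders: on average the two forming bonds have come 32% of their way at the transition state (early under 40%, late over 60%), which makes it early; the place on the way, in per cent of the stretch, is a second measure.

Along the path the bonds change in one stage.

Back to the same atoms, C6 and C7, O9 and C3, now on the product side of the transition state. The point at 76% of the stretch of the path in which the bonds change has an electronic energy at B3LYP-D3(BJ)/def2-SVP in the gas phase of 1.3 kcal/mol below the complex of the two partners, with 1.78 Å for C6-C7 (bond order 0.81), 1.75 Å for O9-C3 (0.73).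

The point at 76% of that stretch is not the path's end: its energy stands 35.4 kcal/mol above the minimum at the product end of the path. The path as a whole has a -36.7 kcal/mol reaction energy in electronic energy between the minima at the two ends of the path at B3LYP-D3(BJ)/def2-SVP in the gas phase.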